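Read the bonds to be made and broken off the labels in this scheme: `C[Se@@:2](=[O:5])[CH2:4][CH2:8]c1cccc(Cl)c1>>C[Se:2][OH:5].Clc1cccc([CH:8]=[CH2:4])c1`. The step drawn here, read from left to right, is a selenoxide syn elimination. One bond has to be made, H8-O5, and two have to be broken, H8-C8 and C4-Se2, while C8-C4 rises to a double bond. The starting material `C[Se@@:2](=[O:5])[CH2:4][CH2:8]c1cccc(Cl)c1` is one neutral molecule. Its selenium, Se2, carries three groups: a methyl group, the oxygen O5 on a double bond as drawn, and a two-carbon chain attached through C4. The drawing also marks Se2 as a stereocentre. C4 is a methylene carbon with Se2 on one side and C8 on the other. C8 is a methylene carbon as well, the benzylic one: it holds H8, a further hydrogen that stays in place, and the benzene ring. That ring carries one chlorine, meta to the chain, and neither the ring nor the chlorine takes part in any bond change as drawn. The methyl group on Se2 stays as it is too. Traced through the bonds, the way from O5 to H8 runs over Se2, C4 and C8, so the oxygen and the hydrogen it takes belong to the same molecule. One molecule goes in and two come out. The selenenic acid `C[Se:2][OH:5]` keeps the methyl group and O5 on Se2, O5 now bears the former H8, and the selenium-oxygen link is drawn single. The styrene `[CH2:4]=[CH:8]c1cccc(Cl)c1` has the new double bond between C8 and C4, with the ring and one hydrogen on C8 and a terminal methylene at C4. Both barriers count from the reactant at its lowest located minimum, at B3LYP-D3(BJ)/def2-SVP in the gas phase, with geometries and harmonic frequencies of that level; in this class one molecule passes through the saddle point. Added here is the change in zero-point energy, the energy that a molecule's vibrations keep even at absolute zero. The barrier goes from 18.3 kcal/mol in electronic energy to 14.6 kcal/mol with zero-point energy: by -3.7 kcal/mol. In the 69 reactions counted for this class the median correction is -3.6 kcal/mol, four in five from -3.9 kcal/mol to -3.3 kcal/mol. Among these reactions a correction of -3.6 kcal/mol brought the electronic barrier to the one with zero-point energy, within a margin of 0.3 kcal/mol, in at least four cases in five. Here: 14.7 kcal/mol with the median correction, 14.6 kcal/mol by the calculation: 0.1 kcal/mol apart, inside the margin.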